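Groups on the reacting atoms, read off the reaction as drawn, `C[C:8]#[N+:9][O-:6].FC(F)(F)/[N:1]=[CH:7]/c1ccccc1>>C[C:8]1=[N:9][O:6][C@H:7](c2ccccc2)[N:1]1C(F)(F)F`: a methyl group on C8, a trifluoromethyl group on N1, a phenyl group on C7. As drawn, from left to right, this step is a 1,3-dipolar cycloaddition of a nitrile oxide to an imine. Left side, one molecule at a time. The nitrile oxide `C[C:8]#[N+:9][O-:6]` is a chain of three labelled atoms, C8, N9 and O6, with a triple bond C8-N9, a formal plus on N9 and a formal minus on O6. The imine `FC(F)(F)/[N:1]=[CH:7]/c1ccccc1` brings the double bond N1-C7, and C7 also carries one hydrogen. Right side: the product `C[C:8]1=[N:9][O:6][C@H:7](c2ccccc2)[N:1]1C(F)(F)F` is a single neutral molecule, and its ring of five atoms runs C8, N9, O6, C7, N1 and back to C8. Two bonds form: C8-N1 joins the nitrile oxide's carbon to the imine nitrogen, and O6-C7 joins the oxygen to the imine carbon. No atom pair loses its connection outright. C8-N9 is drawn as a double bond on the product side. N1-C7 drops to a single bond. The formal charges on N9 and O6 are gone from the product as drawn. C7 is a stereocentre on the product side, drawn with one configuration. For both reaction energies the reactant side's energy is taken off the product side's: a difference between the separate, relaxed molecules of the two sides; geometries, harmonic frequencies and energies are all computed at B3LYP-D3(BJ)/def2-SVP in the gas phase; throughout this class two molecules become one. A correction of +3.5 kcal/mol leads from this step's reaction energy of -34.0 kcal/mol in electronic energy to -30.5 kcal/mol with zero-point energy. Zero-point energy is what vibrations hold even at absolute zero; one molecule made from two has more vibrations than the two had together. Leaving the class aside and counting all 22,029 computed steps in which two molecules become one, none larger than 28 non-hydrogen atoms, the correction has a median of +4.5 kcal/mol, and four in five lie between +3.4 kcal/mol and +5.6 kcal/mol; so a step of no known class is estimated by its electronic reaction energy plus 4.5 kcal/mol, with 1.1 kcal/mol as the margin. That margin comes from the classes counted, most of them cycloadditions, and holds less often outside them. Narrowed to this class (74 counted steps) the median correction is +4.1 kcal/mol and four in five fall between +3.5 kcal/mol and +5.0 kcal/mol; the step told here stands at the lower end of that range. Knowing the class sharpens the estimate: add 4.1 kcal/mol to the electronic reaction energy of a further step to reach the one with zero-point energy, margin 0.9 kcal/mol (how far that range reaches from its median); neither margin says how accurate a reaction energy is at this level: each measures the spread of the correction. On this step, by the count of molecules alone, -34.0 kcal/mol plus 4.5 kcal/mol gives -29.5 kcal/mol, 1.0 kcal/mol from the computed -30.5 kcal/mol: inside the count's margin of 1.1 kcal/mol. By the class's rule the estimate is -34.0 kcal/mol plus 4.1 kcal/mol, or -29.9 kcal/mol: a gap of 0.6 kcal/mol to the computed -30.5 kcal/mol, inside that rule's margin of 0.9 kcal/mol; of the two the class's rule lands nearer.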